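The trifluoromethyl member: `CC[C:5]#[N+:1][O-:2].O=C/[CH:4]=[CH:9]/C(F)(F)F>>CC[C:5]1=[N:1][O:2][C@H:9](C(F)(F)F)[C@H:4]1C=O`

The chloro member: `CC[C:5]#[N+:1][O-:2].O=C/[CH:4]=[CH:9]/Cl>>CC[C:5]1=[N:1][O:2][C@H:9](Cl)[C@H:4]1C=O`

The pair shown is made of two reactions of a single class: from left to right as drawn, a 1,3-dipolar cycloaddition of a nitrile oxide to an alkene each time.

One change separates the two: the group on C9 is a trifluoromethyl group in the trifluoromethyl member and a chloro group in the chloro member. Left-hand side, both members: two molecules. One is the nitrile oxide, an open chain with an ethyl group on C5, C5 triple-bonded to N1, and N1 bonded to O2, with a formal plus on N1 and a formal minus on O2. The other is the alkene: C4 double-bonded to C9, an aldehyde group on C4, the varied group on C9. Right-hand side: one neutral molecule with a ring of five atoms, running C5, N1, O2, C9, C4 and back to C5. New bonds, two of them: C5-C4 and O2-C9. No pair of atoms bonded on the left is unbonded on the right. C5-N1 is triple on the left and double on the right, and C4-C9 drops to a single bond. The formal charges are gone. Position of the varied group: directly on C9, an atom whose bonds change, on each side. On the left C9 is a carbon of the double bond; on the right it is a ring carbon bonded to O2.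

Lower means more negative or less positive, and a lower member is named only where the two differ by more than 1.0 kcal/mol; structures are not part of the comparison: reactants and products are the gas-phase ones in both media; only the medium changes; the reaction energies stay electronic and at B3LYP-D3(BJ)/def2-SVP; a reaction energy is, for both members, the difference between the separate, relaxed molecules of the two sides, left-hand side subtracted from right-hand side.

The reaction energies in the gas phase are -41.1 kcal/mol (the trifluoromethyl member) and -39.9 kcal/mol (the chloro member); the two differ by 1.2 kcal/mol, with the trifluoromethyl member the lower.

In a conductor-like polarizable continuum model of toluene, -40.5 kcal/mol is computed as the reaction energy of the trifluoromethyl member, -39.7 kcal/mol as that of the chloro member; the two differ by 0.8 kcal/mol: too close to call.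

The difference, the chloro member's reaction energy less the trifluoromethyl member's, is what a formal exchange would cost or give: the chloro member's reaction forwards together with the trifluoromethyl member's backwards.

The shifts from the gas phase to the conductor-like model of toluene are +0.6 kcal/mol (the trifluoromethyl member) and +0.2 kcal/mol (the chloro member); the difference between the two changes by 0.4 kcal/mol, from +1.2 kcal/mol to +0.8 kcal/mol.

In this class, where 865 pairs of 961 reactions are counted, the median shift of a reaction energy is 0.4 kcal/mol in size, the median change of a difference 0.3 kcal/mol; eight in ten differences change by 0.7 kcal/mol or less; for the 624 pairs that can be ranked in the gas phase, the ranking in the conductor-like model of toluene is the same in 589, reversed in none and too close to call in 35; this pair was itself counted.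

If the pair is a new one of this class, carry the difference in the gas phase over unchanged; eight times out of ten the difference in the conductor-like model of toluene lies within 0.7 kcal/mol of that; the lower member stays the lower in 589 of 624 pairs that can be ranked; for a single reaction energy the median shift is 0.4 kcal/mol, above the difference's 0.3 kcal/mol yet under two times that; the counts compare one setting with the other and give no verdict on the continuum model.

The rule, applied to this pair, misses by 0.4 kcal/mol, within the 0.7 kcal/mol allowed; the trifluoromethyl member lies lower in the gas phase, while in the conductor-like model of toluene no lower member can be named.

How often such an estimate holds was counted on some computed cases of the class; for further cases it may hold less often.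

On the same geometries the more reliable ωB97M-V/def2-TZVP gives gas-phase reaction energies of -47.3 kcal/mol for the trifluoromethyl member and -46.9 kcal/mol for the chloro member.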